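On seeing `O=C(CO)C(O)OO` set beside `OCC1(OO)OC1O`, the forecaster thought of a hydroperoxy group that would travel across the carbon-carbon bond while a small ring would close. What the drawn structures fix is plain enough. In the labelled reaction `OC[C:1](=[O:3])[CH:5](O)[O:6]O>>OC[C:1]1([O:6]O)[O:3][CH:5]1O`, C1-O6 forms, C5-O3 forms and C5-O6 breaks. The product holds a three-membered ring made of C1, O3 and C5; the hydroperoxy group now stands on C1, and the hydroxyl group stays on C5. The reacting atoms at the saddle point make up a ring of four atoms.

The forecaster reasoned that such a migration with ring closure would be electronically awkward. It reasoned that C1 could accept the migrating oxygen, but that the carbonyl oxygen would be a weak nucleophile. C5 was expected to turn electrophilic as its bond to O6 stretched, with some help expected from the lone pairs of its hydroxyl group. The forecaster argued that the carbonyl pi bond would have to be given up for a small ring, and that nothing in the gas phase would assist a separation of charge. A high barrier was therefore expected. The forecaster judged the product to be the less stable side, and it reasoned that the transition state should therefore look like the product. Both new bonds were expected to be fairly advanced. The forecaster pictured a bridged arrangement for the migrating oxygen, so that C1-O6 would be the longer of the two new contacts.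

The geometry comes before the energy. The optimised saddle point has C1-O6 measuring 1.58 Å at the transition state, against C1-O6 measuring 1.38 Å at the product end of the path. On this migrating contact, the blind forecast of 1.90 Å for C1-O6 at the transition state was 0.32 Å too long. The ring-closing contact is found as C5-O3 measuring 2.24 Å, to be set beside C5-O3 measuring 1.44 Å at the product end of the path. The blind forecast of 1.80 Å for C5-O3 at the transition state was 0.44 Å too short. The departing bond stands as C5-O6 measuring 2.18 Å, having started as C5-O6 measuring 1.41 Å at the reactant end of the path.

How high does this saddle point lie? A convention is needed for that: the level is ωB97M-V/def2-TZVP//B3LYP-D3(BJ)/def2-SVP in the gas phase and the energies are given in electronic energy, unless something else is named; a barrier is counted from the minimum at the reactant end of the path. Two other functionals on the same geometries frame the answer, with a barrier in electronic energy above the minimum at the reactant end of the path at B3LYP-D3(BJ)/def2-SVP in the gas phase that comes to 52.0 kcal/mol and a barrier in electronic energy above the minimum at the reactant end of the path at M06-2X/def2-TZVP//B3LYP-D3(BJ)/def2-SVP in the gas phase that comes to 57.2 kcal/mol. The reference value is a barrier in electronic energy above the minimum at the reactant end of the path at ωB97M-V/def2-TZVP//B3LYP-D3(BJ)/def2-SVP in the gas phase that comes to 54.1 kcal/mol. Regarding that height, the blind forecast of 45.0 kcal/mol for the barrier in electronic energy above the minimum at the reactant end of the path at ωB97M-V/def2-TZVP//B3LYP-D3(BJ)/def2-SVP in the gas phase was 9.1 kcal/mol too low. The step ends with a reaction energy in electronic energy between the minima at the two ends of the path at ωB97M-V/def2-TZVP//B3LYP-D3(BJ)/def2-SVP in the gas phase that comes to 14.4 kcal/mol.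

What remains is how far each bond has come at the saddle point. For this, by bond order is meant the Wiberg bond order in the IAO basis, by charge the IAO charge, at B3LYP-D3(BJ)/def2-SVP. In these terms C1-O6 has covered 66% of the way to its product bond order at the transition state, while C5-O3 has covered 20% of the way to its product bond order. For the breaking bond, C5-O6 has covered 78% of the way to its product bond order. The carbonyl bond keeps a C1-O3 bond order of 1.27. Its oxygen carries -0.37 e on O3 at the reactant end of the path and -0.59 e on O3 at the transition state. As to the sequence, along the path C5-O3 lags behind C1-O6, and along the path C5-O6 changes before C5-O3. The calculation also assigns a synchronicity of 0.69 at the transition state, and the path runs in one stage. On average the three forming and breaking bonds stand at 55% of their change in bond order at the transition state. On where the saddle point sits along the path, the blind forecast that the transition state would be late does not hold: this is a central transition state.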